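`[CH:9]#[N+:3][S-:5].C[C:8](c1cccnc1)=[CH2:4]`

Start with the groups on the reacting atoms. In the alkene, C8 carries a methyl group and a six-membered ring of five carbons and one nitrogen, which is attached through a ring carbon that has one further ring carbon between it and the ring nitrogen. C4, at the other end of the same double bond, is a methylene end with nothing else on it. The other reactant is a chain of three atoms: C9 carries one hydrogen, N3 stands in the middle with a formal positive charge, and S5 stands at the other end with a formal negative charge. The reaction as drawn is `[CH:9]#[N+:3][S-:5].C[C:8](c1cccnc1)=[CH2:4]>>C[C@:8]1(c2cccnc2)[CH:9]=[N:3][S:5][CH2:4]1`.

Now read across the arrow. Every atom of both reactants reappears in the product, so nothing leaves. On the left, C9 is triple-bonded to N3, and C8 is double-bonded to C4. On the right, C9 is joined to C8 and S5 is joined to C4, so a ring closes. The product is a five-membered ring of three carbons, one nitrogen and one sulfur. Two bonds form, C9-C8 and S5-C4, and as drawn none breaks. C8-C4 drops to a single bond, and C9-N3 is drawn as a double bond in the product. The nitrogen-sulfur bond stays in place, and the formal charges are gone from the drawing. The carbon end of the chain goes to the alkene carbon with the two groups, and the sulfur goes to the methylene end. C8 ends up with four carbon neighbours: the methyl group, the six-membered ring, C9 and C4. The product is drawn with one configuration at C8.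

Energies are electronic, at B3LYP-D3(BJ)/def2-SVP; the barrier is counted from the complex of the two partners; each number in a solvent rests on single points at the gas-phase geometries and is set against the gas phase; 0.5 kcal/mol or less counts as about the same. For this step the calculation finds a barrier of 12.7 kcal/mol in the gas phase. In acetonitrile the conductor-like model raises the barrier by 0.4 kcal/mol and SMD raises it by 0.2 kcal/mol: both count as about the same as in the gas phase. In toluene the conductor-like model raises the barrier by 0.3 kcal/mol and SMD raises it by 0.2 kcal/mol: both count as about the same as in the gas phase. In the conductor-like model the barrier comes out about the same in acetonitrile and in toluene: 0.1 kcal/mol apart. The charges are IAO charges. The labelled atoms are C9, N3 and S5 of the three-atom chain and C8 and C4 of the alkene, and at them C9-C8 and S5-C4 form, C8-C4 drops to a single bond, and C9-N3 goes from the drawn triple bond to the drawn double bond. Signs aside, the labelled atoms bear about as much charge at the transition state as at the reactant end of the path. Of every 100 steps computed alike whose labelled atoms bear about as much charge, signs aside, at the transition state, acetonitrile in the conductor-like model lowers the barrier in 47, leaves it about the same in 35 and raises it in 18: this step is one of the 35 with about the same barrier; in SMD acetonitrile leaves this step's barrier about the same.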